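Bonds to make and break, straight from the drawing: `CC(=O)[N-:3][N+:1](C)=[CH2:9].C=CC[CH:8]=[CH2:4]>>C=CC[C@H:8]1[N:3](C(C)=O)[N:1](C)[CH2:9][CH2:4]1`. The step drawn here, read from left to right, is a 1,3-dipolar cycloaddition of an azomethine imine to an alkene. The left-hand molecule is neutral overall but drawn with separated formal charges: N3 has the minus and carries an acetyl group, while N1 has the plus, carries a methyl group and is doubly bonded to C9, a methylene carbon. The other molecule has two alkene units, and the one that reacts joins C4, a methylene end, to C8, which carries one hydrogen and the allyl group. Now the changes, one at a time. C9-C4 forms, linking the two methylene carbons. N3-C8 forms, linking the acetylated nitrogen to the allyl-bearing carbon. C9-N1 drops to a single bond. C4-C8 drops to a single bond. Note for later: the product has no formal charges left, and its five-membered ring runs C8, N3, N1, C9, C4. C8 is a stereocentre in the product as drawn, with the allyl group as its substituent outside the ring. A barrier is counted from the separated molecules; the geometries are those optimised in the gas phase, and a solvent model enters by single-point energies on them; every barrier here is an electronic energy at B3LYP-D3(BJ)/def2-SVP. This step has a barrier of 5.4 kcal/mol in the gas phase and one of 6.2 kcal/mol in a conductor-like polarizable continuum model of toluene, a shift of +0.8 kcal/mol with the change of medium. With 222 steps of this class counted, eight of ten shifts lie from +0.8 kcal/mol to +2.6 kcal/mol, around a median of +1.6 kcal/mol; this step, itself counted, lies at the lower edge of that span. When a further step of the class is taken up, the estimate of the barrier in the conductor-like model of toluene is the value in the gas phase plus 1.6 kcal/mol, plus or minus 1.0 kcal/mol (so far does the span reach from its median); no error of a continuum model is in that margin, only the spread of the shift; more than half of the median shift is margin here (1.0 kcal/mol of 1.6 kcal/mol): the direction carries to a further step, the size much less so. Carried out on this step, the rule gives 5.4 kcal/mol plus 1.6 kcal/mol, that is 7.0 kcal/mol; in the conductor-like model of toluene the calculation finds 6.2 kcal/mol, and that leaves 0.8 kcal/mol, inside the margin; the barrier in the gas phase, left as it is, lies just as far from the value computed in the conductor-like model of toluene, 0.8 kcal/mol.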